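Start with the groups you can read off the drawing, at and beside the atoms that react: `O=c1o[cH:9][cH:1][cH:2][cH:4]1.CC(=O)O[CH:3]=[C:6](C)C>>CC(=O)O[C@H:3]1[C@@H:9]2OC(=O)[C@@H:4]([CH:2]=[CH:1]2)[C:6]1(C)C`. The step drawn here, read from left to right, is a Diels-Alder reaction of a 2-pyrone with an alkene. What is the ring? It is a six-membered lactone of five carbons and one oxygen, and its carbonyl carbon is bonded to the ring oxygen. C9, C1, C2 and C4 each carry one hydrogen. C9 is bonded to the ring oxygen, and C4 to the carbonyl carbon. Written with localised bonds, C1-C9 and C4-C2 are double, and C2-C1 is the single bond between them. And the second molecule? It is an alkene with a double bond C6-C3. C3 carries one hydrogen and the oxygen of an acetate group, while C6 carries two methyl groups and no hydrogen. Which atoms meet? Two bonds form: C4-C6 and C9-C3. C6-C3, C4-C2 and C1-C9 each drop to a single bond, and C2-C1 rises to a double bond. What is new in the product? A six-membered carbon ring has appeared, and C4 and C9 are now bridgeheads joined by three two-atom bridges: C1 and C2, C3 and C6, and the lactone's oxygen and carbonyl carbon. C3 now bears the acetate oxygen beside C9, and C6 bears the two methyl groups beside C4. In this class two molecules meet at the saddle point; its barriers here are measured from the separated molecules, at B3LYP-D3(BJ)/def2-SVP, gas phase, on that level's own geometries and harmonic frequencies. A barrier with zero-point energy is the electronic barrier plus the change in the energy that vibrations retain at absolute zero. This step has an electronic barrier of 17.3 kcal/mol; with zero-point energy it stands at 18.7 kcal/mol: a correction of +1.4 kcal/mol. 180 steps of the class are counted: their median correction is +1.5 kcal/mol, and four of five run from +1.3 kcal/mol to +1.7 kcal/mol; this step's correction lies inside that range. A margin of 0.2 kcal/mol around the electronic barrier plus 1.5 kcal/mol took in at least four in five of these steps: keep it for a further step. This step's own sum, 18.8 kcal/mol, misses the computed 18.7 kcal/mol by 0.1 kcal/mol: inside the margin.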